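`O=[C:6]=[CH:7]F.FC(F)[CH:3]=[O:5]`

Two bonds have to form in this step, C7-C3 and C6-O5. C7-C6 drops to a single bond, and C3-O5 drops to a single bond. C7 carries a fluorine atom and C3 carries the difluoromethyl group. The two reactants `O=C=CF` and `O=CC(F)F` give `O=C1O[C@@H](C(F)F)[C@H]1F`, a four-membered ring that holds one oxygen atom.

One saddle point stands between these structures, yet its barrier can be quoted as several numbers, all of them correct. How high is it? In which kind of energy is that height stated, and from which starting point is it counted?

What follows is electronic energy at ωB97M-V/def2-TZVP on geometries from B3LYP-D3(BJ)/def2-SVP in the gas phase wherever nothing else is named, with each barrier counted from the separated molecules. For this saddle point the calculation gives a barrier in electronic energy above the separated molecules at ωB97M-V/def2-TZVP//B3LYP-D3(BJ)/def2-SVP in the gas phase that comes to 12.3 kcal/mol. The saddle point stays the same in all that comes next, and at first only the kind of energy changes.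

What happens once zero-point energy enters? The step then has a barrier in electronic energy with zero-point energy above the separated molecules at ωB97M-V/def2-TZVP//B3LYP-D3(BJ)/def2-SVP in the gas phase that comes to 13.9 kcal/mol. Enthalpy comes next, with a barrier in enthalpy above the separated molecules at ωB97M-V/def2-TZVP//B3LYP-D3(BJ)/def2-SVP in the gas phase that comes to 13.1 kcal/mol. Going from electronic energy to enthalpy at B3LYP-D3(BJ)/def2-SVP in the gas phase moves the barrier, counted from the separated molecules, by 0.8 kcal/mol, which counts as about the same.

The next kind is free energy, where the step shows a barrier in free energy (harmonic, 1 atm) above the separated molecules at ωB97M-V/def2-TZVP//B3LYP-D3(BJ)/def2-SVP in the gas phase that comes to 26.4 kcal/mol. The size of that move from the bare electronic energy can be stated as well: going from electronic energy to free energy (harmonic, 1 atm) at B3LYP-D3(BJ)/def2-SVP in the gas phase raises the barrier, counted from the separated molecules, by 14.2 kcal/mol. A different treatment of the low modes yields a barrier in free energy (low modes after Grimme, 1 atm) above the separated molecules at ωB97M-V/def2-TZVP//B3LYP-D3(BJ)/def2-SVP in the gas phase that comes to 26.8 kcal/mol.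

The standard state of a free energy for dissolved molecules is the reference concentration at which each species is counted, a molar scale in place of a gas pressure. On that scale the harmonic treatment yields a barrier in free energy (harmonic, 1 M) above the separated molecules at ωB97M-V/def2-TZVP//B3LYP-D3(BJ)/def2-SVP in the gas phase that comes to 24.6 kcal/mol. With the low modes treated after Grimme, the step has a barrier in free energy (low modes after Grimme, 1 M) above the separated molecules at ωB97M-V/def2-TZVP//B3LYP-D3(BJ)/def2-SVP in the gas phase that comes to 24.9 kcal/mol.

Up to here every count began at one zero, the two molecules apart from each other. Where else can a count begin? The calculation finds a barrier in electronic energy above the complex of the two partners at ωB97M-V/def2-TZVP//B3LYP-D3(BJ)/def2-SVP in the gas phase that comes to 16.4 kcal/mol. Turning to free energy, the step shows a barrier in free energy (harmonic, 1 atm) above the complex of the two partners at ωB97M-V/def2-TZVP//B3LYP-D3(BJ)/def2-SVP in the gas phase that comes to 20.8 kcal/mol.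

How far apart do the two zeros lie? Counted from the complex of the two partners the barrier in electronic energy at B3LYP-D3(BJ)/def2-SVP in the gas phase is 6.3 kcal/mol higher than counted from the separated molecules. Keep basis-set superposition in mind: with a double-zeta basis, partners that sit close use each other's basis functions, so the complex and the saddle point both come out a few kcal/mol too low relative to the separated molecules.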